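Which bonds have to be made and which broken in this step, `C[C:4]([C-:6](C#N)[N+:9](c1ccccc1Cl)=[CH2:8])=[O:1]>>C[C:4]1=[C:6](C#N)[N:9](c2ccccc2Cl)[CH2:8][O:1]1`? Read the two sides against each other. One bond appears where the left side has none: C8-O1 forms. N9-C8 drops to a single bond. C4-O1 drops to a single bond as well, and C6-C4 rises to a double bond. Now look at the formal charges: the left side carries a plus on N9 and a minus on C6, and the right side carries none. The methyl group stays on C4, the cyano group on C6 and the chlorophenyl group on N9. The product holds a five-membered ring of O1, C4, C6, N9 and C8.

As drawn, from left to right, this step is a ring closure of an acyl azomethine ylide to a 4-oxazoline.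

What do you want to know next? How high is the barrier to this closure, and how far does that number differ from level to level?

Here is how the calculation is built. The saddle point and the minima on both sides were optimised at B3LYP-D3(BJ)/def2-SVP, the geometry's own level, and each other level in this case is a single point on those geometries. Note the convention: what follows is electronic energy at B3LYP-D3(BJ)/def2-SVP in the gas phase, with each barrier counted from the reactant at its lowest located minimum, wherever nothing else is named.

Start with the geometry's own level, where the closure has a 7.1 kcal/mol barrier in electronic energy above the reactant at its lowest located minimum at B3LYP-D3(BJ)/def2-SVP in the gas phase. What happens if you keep the basis set and change the density functional? The calculation then gives a 5.8 kcal/mol barrier in electronic energy above the reactant at its lowest located minimum at PBE0-D3(BJ)/def2-SVP//B3LYP-D3(BJ)/def2-SVP in the gas phase. Now change both names in the level, and you meet a 7.1 kcal/mol barrier in electronic energy above the reactant at its lowest located minimum at M06-2X/6-31G(d)//B3LYP-D3(BJ)/def2-SVP in the gas phase. One further level, with a basis set of its own, brings a 6.5 kcal/mol barrier in electronic energy above the reactant at its lowest located minimum at ωB97X-D/6-311+G(d,p)//B3LYP-D3(BJ)/def2-SVP in the gas phase.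

Now the other end of the path: what separates the product from the reactant? The geometry's own level has a reaction energy of -9.2 kcal/mol in electronic energy between the reactant and the product, each at its lowest located minimum at B3LYP-D3(BJ)/def2-SVP in the gas phase. The next level in our sequence yields a reaction energy of -14.1 kcal/mol in electronic energy between the reactant and the product, each at its lowest located minimum at PBE0-D3(BJ)/def2-SVP//B3LYP-D3(BJ)/def2-SVP in the gas phase. After that comes a reaction energy of -16.1 kcal/mol in electronic energy between the reactant and the product, each at its lowest located minimum at M06-2X/6-31G(d)//B3LYP-D3(BJ)/def2-SVP in the gas phase. The closing entry is a reaction energy of -12.5 kcal/mol in electronic energy between the reactant and the product, each at its lowest located minimum at ωB97X-D/6-311+G(d,p)//B3LYP-D3(BJ)/def2-SVP in the gas phase.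

Back to the barrier, and how does each level stand against the geometry's own? Take them in the same sequence as before. Going from B3LYP-D3(BJ)/def2-SVP to PBE0-D3(BJ)/def2-SVP//B3LYP-D3(BJ)/def2-SVP, in electronic energy in the gas phase, lowers the barrier, counted from the reactant at its lowest located minimum, by 1.3 kcal/mol. Then, going from B3LYP-D3(BJ)/def2-SVP to M06-2X/6-31G(d)//B3LYP-D3(BJ)/def2-SVP, in electronic energy in the gas phase, moves the barrier, counted from the reactant at its lowest located minimum, by 0.0 kcal/mol: the two values count as about the same. And finally, going from B3LYP-D3(BJ)/def2-SVP to ωB97X-D/6-311+G(d,p)//B3LYP-D3(BJ)/def2-SVP, in electronic energy in the gas phase, moves the barrier, counted from the reactant at its lowest located minimum, by 0.6 kcal/mol: the two values count as about the same.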